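Question: for the step `C/[N:8]=[CH:4]/C.[H]/N=[CH:5]/[NH2:9]>>[H]/N=[CH:5]/[CH:4](C)[N:8](C)[NH2:9]`, how high is the barrier, how long are N8-N9 and N9-C5 at the transition state, and where on the path does that transition state lie?

The forecaster could see the two drawn reactants, the drawn product and the list of bonds that change. It could see no energy, no distance and no bond order from any calculation. To fix the names, partner A is `[H]/N=[CH:5]/[NH2:9]`, which bears C5 and N9, and partner B is `C/[CH:4]=[N:8]/C`, which bears C4 and N8. The drawings already say what has to happen. C4-C5 forms between the two carbon atoms. N8-N9 forms between the two nitrogen atoms. N9-C5 breaks, so the amino group leaves its carbon and ends on the nitrogen of the other molecule. C4-N8 drops to a single bond. The reacting atoms C4, C5, N9 and N8 make up a ring of four atoms at the transition state.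

From this the forecaster reasoned toward a barrier. It reasoned that a four-centre exchange would have to stretch its breaking and forming bonds at once. It thought the orbital arrangement of such an exchange would be poor when no metal helps. The forecaster argued that the amino lone pair would be shared with the neighbouring imine of partner A, so that N9-C5 should be stronger than an ordinary single bond between carbon and nitrogen. It assumed that this sharing would be given up on the way to the transition state. The barrier was therefore expected to lie well above that of an ordinary polar addition.

The forecaster reasoned next toward the position of the transition state. It judged that the new bond between the two nitrogen atoms would be weak, and that the lone pairs on N8 and N9 would repel each other. The forecaster concluded that the step should cost energy overall. It inferred that a costly exchange of this kind would reach its transition state late. On the lengths, the forecaster pictured N9-C5 as already much stretched there, and it expected N8-N9 to be close to its final length.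

Now the calculation, beginning with geometry. The bond between the two nitrogen atoms ends as N8-N9 at 1.41 Å at the product end of the path. The optimised saddle point has N8-N9 at 1.79 Å at the transition state. The forecast of 1.75 Å for N8-N9 came out 0.04 Å too short, which counts as a hit. Even so, N8-N9 is longer at the transition state than the guess of a bond close to its final length would suggest. The bond that has to go starts as N9-C5 at 1.36 Å at the reactant end of the path. In the four-membered ring the computed structure has N9-C5 at 1.52 Å at the transition state. For this distance, the forecast of 1.95 Å for N9-C5 came out 0.43 Å too long. The remaining new bond appears as C4-C5 at 1.69 Å, and the path closes with C4-C5 at 1.52 Å at the product end of the path.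

The energies need a convention: unless something else is named, an energy here is an electronic energy at ωB97M-V/def2-TZVP on geometries from B3LYP-D3(BJ)/def2-SVP in the gas phase, and a barrier is counted from the complex of the two partners. A look at the two molecules on their own comes first. Bending them into shape takes 44.0 kcal/mol of electronic energy to distort partner A into its transition-state shape at B3LYP-D3(BJ)/def2-SVP in the gas phase. The other molecule requires 32.4 kcal/mol of electronic energy to distort partner B into its transition-state shape at B3LYP-D3(BJ)/def2-SVP in the gas phase. Between the bent molecules the calculation finds an electronic interaction energy of 2.4 kcal/mol between the two distorted partners at the transition state at B3LYP-D3(BJ)/def2-SVP in the gas phase. This analysis belongs to a barrier of 78.9 kcal/mol in electronic energy above the separated molecules at B3LYP-D3(BJ)/def2-SVP in the gas phase. The two ends of the path are separated by a 23.2 kcal/mol reaction energy in electronic energy between the minima at the two ends of the path at ωB97M-V/def2-TZVP//B3LYP-D3(BJ)/def2-SVP in the gas phase. The climb itself comes out as a barrier of 90.6 kcal/mol in electronic energy above the complex of the two partners at ωB97M-V/def2-TZVP//B3LYP-D3(BJ)/def2-SVP in the gas phase. As to that height, the blind forecast of 58.0 kcal/mol for the barrier in electronic energy above the complex of the two partners at ωB97M-V/def2-TZVP//B3LYP-D3(BJ)/def2-SVP in the gas phase came out 32.6 kcal/mol too low.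

What remains is how far each bond has come at the saddle point. A word on terms: by bond order is meant the Wiberg bond order in the IAO basis, by charge the IAO charge, at B3LYP-D3(BJ)/def2-SVP. For the carbon-carbon bond, C4-C5 has covered 75% of the way to its product bond order at the transition state. For the bond between the nitrogen atoms, N8-N9 has covered 60% of the way to its product bond order. For the bond to the amino group, N9-C5 has covered 32% of the way to its product bond order. On average the three forming and breaking bonds stand at 56% of their change in bond order. Regarding the place of the saddle point on the path, the blind forecast that the transition state would be late does not hold: the transition state is central.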